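`[CH:8]#[N+:1][S-:3].O=C(OCc1ccccc1)[CH:4]=[CH2:6]>>O=C(OCc1ccccc1)[C@@H:4]1[CH:8]=[N:1][S:3][CH2:6]1`

`[CH:8]#[N+:1][S-:3].CC(C)OC(=O)[CH:4]=[CH2:6]>>CC(C)OC(=O)[C@H:4]1[CH:8]=[N:1][S:3][CH2:6]1`

Read from left to right, both reactions drawn here are of one class: each is a 1,3-dipolar cycloaddition of a nitrile sulfide to an alkene.

One thing changes between the benzyl member and the isopropyl member: the group on the ester's single-bonded oxygen. The benzyl member carries a benzyl group there, a methylene joined to a phenyl ring; the isopropyl member carries an isopropyl group, a carbon holding two methyl groups. Both start from the same small nitrile sulfide, a chain of three atoms, C8, N1 and S3, with a hydrogen on C8. It is drawn with a positive charge on N1 and a negative charge on S3. The other reactant in each member is an acrylate ester: C6 is the bare methylene end of the alkene, and C4 is the alkene carbon that holds the ester group. Two bonds form, C8-C4 and S3-C6, and no bond breaks. C4-C6 drops to a single bond, and C8-N1, drawn triple on the left, is drawn double on the right. The ester's carbonyl carbon sits directly on C4, an atom that gains a bond. The changed group lies beyond that carbon and the ester oxygen, so two atoms stand between it and C4; it sits on no reacting atom and next to none. Each product is a five-membered ring of C4, C8, N1, S3 and C6, with a carbon-nitrogen double bond between C8 and N1, and with the intact ester on C4.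

Two barriers that lie 1.0 kcal/mol or less apart count as too close to call; electronic energy and the gas phase hold for every barrier here; a barrier means, for both members, the height above the separated molecules; the energies at both levels rest on the geometries optimised at B3LYP-D3(BJ)/def2-SVP. The barriers at M06-2X/def2-TZVP are 3.5 kcal/mol for the benzyl member and 5.7 kcal/mol for the isopropyl member: the two lie 2.2 kcal/mol apart, and the benzyl member has the lower barrier. At ωB97M-V/def2-TZVP one finds a barrier of 2.6 kcal/mol for the benzyl member and of 4.7 kcal/mol for the isopropyl member: the two lie 2.1 kcal/mol apart, and the benzyl member has the lower barrier. The benzyl member's barrier moves by -0.9 kcal/mol from M06-2X/def2-TZVP to ωB97M-V/def2-TZVP, the isopropyl member's by -1.0 kcal/mol; the gap between the two, counted as the isopropyl member's barrier less the benzyl member's, changes from +2.2 kcal/mol to +2.1 kcal/mol, by 0.1 kcal/mol. With 1,039 pairs of 586 reactions of this class counted, the sizes of the moves have these medians: 1.3 kcal/mol for a barrier, 0.3 kcal/mol for a gap; for eight of ten gaps the move is 0.5 kcal/mol or less; among the 696 pairs with a called gap at M06-2X/def2-TZVP the order is the same at ωB97M-V/def2-TZVP for 641, the other way round for none and too close to call for 55; the count holds this pair too. When a further pair of the class is taken up, the gap at ωB97M-V/def2-TZVP is usually found within 0.5 kcal/mol of the gap at M06-2X/def2-TZVP; a barrier by itself moves by 1.3 kcal/mol in the median, at least twice as far as a gap (0.3 kcal/mol); how true either level is lies outside these numbers. For this pair the gap's move is 0.1 kcal/mol: within the 0.5 kcal/mol of eight in ten; and the order stands: the lower barrier is the benzyl member's at M06-2X/def2-TZVP and at ωB97M-V/def2-TZVP.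

How often such an estimate holds was counted on some computed cases of the class; for further cases it may hold less often.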